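The diene `CC(=O)O/[CH:7]=[CH:8]\[CH:3]=[CH2:9]` bears an ester oxygen on C7, and its other terminus, C9, is a methylene end with no substituent. The alkene `N#C/[CH:1]=[CH:4]/Cl` carries the cyano group on C1 and a chlorine on C4. Two bonds must form between these molecules, and the labels leave two ways of pairing the ends. On the meta paths the new bonds are C9-C1 and C7-C4; on the ortho paths they are C9-C4 and C7-C1. On all four paths C3-C8 rises to a double bond, and C9-C3, C8-C7 and C1-C4 each drop to a single bond. Each pairing can go exo or endo, which gives four named paths: exo meta, exo ortho, endo ortho and endo meta. The labelled reaction of the exo meta path is `CC(=O)O/[CH:7]=[CH:8]\[CH:3]=[CH2:9].N#C/[CH:1]=[CH:4]/Cl>>CC(=O)O[C@@H:7]1[CH:8]=[CH:3][CH2:9][C@H:1](C#N)[C@H:4]1Cl`. The reacting atoms form a ring of six atoms in every transition state.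

The forecaster reasoned that the ester oxygen would act as a donor and that C9 would carry the largest frontier coefficient of the diene. It reasoned that the cyano group would be the dominant acceptor of the alkene and that C4 would carry the largest acceptor coefficient. The best orbital match should then pair C9 with C4 and C7 with C1, and both ortho paths should lie below both meta paths. The forecaster argued that the ester group would occupy the inside position of the diene. It mistakenly reasoned that an endo substituent of the alkene would meet that group, which in fact lies on the side of the exo substituent, and so concluded that exo should lie below endo for each regiochemistry. The forecaster judged that the order of rising barrier would run exo ortho, endo ortho, exo meta, endo meta.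

Energies are given in electronic energy at ωB97M-V/def2-TZVP//B3LYP-D3(BJ)/def2-SVP in the gas phase, unless something else is named, and a barrier is counted from the separated molecules. The blind forecast that the barriers would rise in the order the exo ortho path, the endo ortho path, the exo meta path and the endo meta path does not hold: in rising order of the barrier in electronic energy above the separated molecules at ωB97M-V/def2-TZVP//B3LYP-D3(BJ)/def2-SVP in the gas phase: the exo meta path, 19.5 kcal/mol; the endo ortho path, 21.2 kcal/mol; the exo ortho path, 22.3 kcal/mol; the endo meta path, 24.7 kcal/mol.

The transition states come next, one path at a time. Charges are IAO charges and bond orders are Wiberg bond orders in the IAO basis, at B3LYP-D3(BJ)/def2-SVP. The transition state is early in all four paths. Three questions can be put to each structure: how far the two forming bonds have come, what synchronicity it shows, and what charge lies on the alkene carbons. The two forming bonds have made 38% of their change in bond order on average at the transition state of the exo meta path, and the structure shows a synchronicity of 0.90 at the transition state of the exo meta path. Its alkene carbons appear as C1 with a charge of -0.20 e at the transition state of the exo meta path and C4 with a charge of -0.13 e.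

On the ortho side of the fork, the two forming bonds have made 37% of their change in bond order on average at the transition state of the exo ortho path, and the structure shows a synchronicity of 0.59 at the transition state of the exo ortho path. Its alkene carbons appear as C1 with a charge of -0.25 e at the transition state of the exo ortho path and C4 with a charge of -0.09 e. C9-C4 is further along than C7-C1 at the transition state of the exo ortho path. With the endo shape on the same pairing, the two forming bonds have made 37% of their change in bond order on average at the transition state of the endo ortho path, and the structure shows a synchronicity of 0.85 at the transition state of the endo ortho path. The alkene carbons there appear as C1 with a charge of -0.21 e at the transition state of the endo ortho path and C4 with a charge of -0.12 e. For the remaining path, the two forming bonds have made 38% of their change in bond order on average at the transition state of the endo meta path, and the structure shows a synchronicity of 0.95 at the transition state of the endo meta path. Its alkene carbons appear as C1 with a charge of -0.18 e at the transition state of the endo meta path and C4 with a charge of -0.16 e.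

The barriers can now be set against one another. The exo meta path is favoured over the endo ortho path, of the paths computed: the barrier in electronic energy above the separated molecules at ωB97M-V/def2-TZVP//B3LYP-D3(BJ)/def2-SVP in the gas phase of the endo ortho path lies 1.7 kcal/mol above that of the exo meta path. The barrier in electronic energy above the separated molecules at ωB97M-V/def2-TZVP//B3LYP-D3(BJ)/def2-SVP in the gas phase of the exo ortho path lies 2.8 kcal/mol above that of the exo meta path. The whole series spans a range of 5.2 kcal/mol between the lowest and the highest value of the barrier in electronic energy above the separated molecules at ωB97M-V/def2-TZVP//B3LYP-D3(BJ)/def2-SVP in the gas phase in the series.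

The four products are isomers of one another, each drawn with a six-membered ring. For the product side, the calculation has a reaction energy of -47.8 kcal/mol in electronic energy between the separate, relaxed molecules of the two sides at ωB97M-V/def2-TZVP//B3LYP-D3(BJ)/def2-SVP in the gas phase on the exo meta path. Next to it stands a reaction energy of -48.4 kcal/mol in electronic energy between the separate, relaxed molecules of the two sides at ωB97M-V/def2-TZVP//B3LYP-D3(BJ)/def2-SVP in the gas phase on the exo ortho path. Then comes a reaction energy of -47.3 kcal/mol in electronic energy between the separate, relaxed molecules of the two sides at ωB97M-V/def2-TZVP//B3LYP-D3(BJ)/def2-SVP in the gas phase on the endo ortho path. The fourth product has a reaction energy of -47.6 kcal/mol in electronic energy between the separate, relaxed molecules of the two sides at ωB97M-V/def2-TZVP//B3LYP-D3(BJ)/def2-SVP in the gas phase on the endo meta path.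

One last comparison returns to the two paths of the verdict. The first shows a 12.6 kcal/mol barrier in electronic energy above the separated molecules at B3LYP-D3(BJ)/def2-SVP in the gas phase on the exo meta path. The second shows a 14.0 kcal/mol barrier in electronic energy above the separated molecules at B3LYP-D3(BJ)/def2-SVP in the gas phase on the endo ortho path.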